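Notes to self on this one. The forecaster could see the structures, the bonds that change, the level, the medium and what was being asked; it could see no number from the calculation. No barrier, no length, no bond order, no charge. The step in front of it was this: `COC[C@@]1(C)C[C@@H:4]2[C:8](=O)[O:3][C@H:5]1[CH:9]=[CH:1]2>>O=[C:8]=[O:3].COC[C@@]1(C)C[CH:4]=[CH:1][CH:9]=[CH:5]1`.

The step drawn here, read from left to right, is a retro-Diels-Alder loss of carbon dioxide from the bicyclic adduct of a 2-pyrone and an alkene.

Reading the reactant by hand: the six-membered carbocycle runs C4, C1, C9, C5, then the quaternary carbon with its methyl and methoxymethyl groups, then a methylene group back to C4. The ring double bond joins C1 and C9. A bridge of two atoms spans the ring. C8 carries the carbonyl oxygen and is bonded to C4, and O3 is bonded to C5. Two bonds break, C4-C8 and C5-O3. The bridge leaves as carbon dioxide, and what remains of the ring is the cyclohexadiene `COC[C@]1(C)[CH:5]=[CH:9][CH:1]=[CH:4]C1`. C4-C1 rises to a double bond, C9-C5 rises to a double bond, and C1-C9 drops to a single bond. On the bridge, O3-C8 rises to a double bond.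

The forecaster pictured the ester carbonyl as the key feature, since it would turn the departing bridge into a very stable linear molecule. The forecaster reasoned that C5-O3 would be polar enough for O3 to start drawing electron density toward the forming carbon dioxide while that bond was still fairly short. It expected C4-C8 to have to lengthen further before C8 could feel the developing cumulene. The forecaster concluded that C4-C8 would be noticeably longer than C5-O3 at the transition state, and it expected both to lie beyond bonding range. The forecaster argued that the new carbon dioxide would be paid for by the loss of a strong carbon-oxygen sigma bond. It concluded that the transition state should be central. The forecaster reasoned that the stable leaving molecule should lower the cost of the step compared with a simple hydrocarbon case.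

Now the calculation. The optimised saddle point carries a single imaginary frequency of 488i cm-1, and the path runs in one stage. Take the carbon-carbon bond: the starting value is a C4-C8 distance of 1.53 Å at the reactant end of the path, and next comes a C4-C8 distance of 1.79 Å at the transition state. The forecast of 2.25 Å for C4-C8 came out 0.46 Å too long. The carbon-oxygen bond runs from a C5-O3 distance of 1.45 Å at the reactant end of the path to a C5-O3 distance of 2.23 Å at the transition state. The forecast of 2.05 Å for C5-O3 came out 0.18 Å too short. Now the motion over the top. Of the stretching of the two breaking bonds in the imaginary mode, C4-C8 makes up 68%.

How far has each bond come? The charges are IAO charges and the bond orders are of Wiberg's kind, in the IAO basis, at B3LYP-D3(BJ)/def2-SVP. The ring bonds from C4 round to C5 carry a C4-C1 bond order of 1.27 at the transition state, a C1-C9 bond order of 1.44 and a C9-C5 bond order of 1.44. On the bridge there is an O3-C8 bond order of 1.52. Each bridge atom goes beside its own starting charge: the computed pair for oxygen is O3 with a charge of -0.34 e at the reactant end of the path beside O3 with a charge of -0.45 e at the transition state. The carbonyl carbon gives C8 with a charge of 0.51 e at the reactant end of the path beside C8 with a charge of 0.53 e at the transition state.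

Then the two bonds that break. The bond order of C4-C8 at the transition state, 0.59, is larger than that of C5-O3, 0.25. Put as progress, C4-C8 has made 38% of its change in bond order at the transition state, and C5-O3 has made 72% of its change in bond order. C5-O3 is further along than C4-C8 at the transition state, and along the path C5-O3 changes before C4-C8. On average the two breaking bonds stand at 55% of their change in bond order at the transition state, next to a synchronicity of 0.68 at the transition state. The blind forecast that the transition state would be central holds: this is a central transition state.

Energies now. Unless something else is named, an energy here is an electronic energy at PBE0-D3(BJ)/def2-SVP on geometries from B3LYP-D3(BJ)/def2-SVP in the gas phase and a barrier is counted from the minimum at the reactant end of the path. The balance of the whole step comes to a reaction energy of 1.3 kcal/mol at PBE0-D3(BJ)/def2-SVP//B3LYP-D3(BJ)/def2-SVP in the gas phase, in electronic energy, between the minima at the two ends of the path. A note on the medium: at B3LYP-D3(BJ)/def2-SVP, in electronic energy, the SMD (solvation model based on density) continuum model of acetonitrile in place of the gas phase lowers the barrier, counted from the reactant at its lowest located minimum, by 1.6 kcal/mol. For the other solvent, at B3LYP-D3(BJ)/def2-SVP, in electronic energy, the SMD (solvation model based on density) continuum model of toluene in place of the gas phase moves the barrier, counted from the reactant at its lowest located minimum, by 0.7 kcal/mol: the two values count as about the same. Now the height of the climb itself. On the geometries optimised at B3LYP-D3(BJ)/def2-SVP, the saddle point's and those of the minima on both sides, the barrier in electronic energy above the minimum at the reactant end of the path in the gas phase comes to 32.6 kcal/mol at B3LYP-D3(BJ)/def2-SVP, 39.4 kcal/mol at M06-2X/6-311+G(d,p), 41.7 kcal/mol at M06-2X/6-31G(d), 39.8 kcal/mol at ωB97X-D/def2-SVP and 38.1 kcal/mol at PBE0-D3(BJ)/def2-SVP. The blind forecast of 32.0 kcal/mol for the barrier in electronic energy above the minimum at the reactant end of the path at PBE0-D3(BJ)/def2-SVP//B3LYP-D3(BJ)/def2-SVP in the gas phase came out 6.1 kcal/mol too low. On the same geometries the more reliable ωB97M-V/def2-TZVP gives this step a barrier of 39.5 kcal/mol and a reaction energy of -3.5 kcal/mol. In electronic energy the step is therefore downhill, not uphill.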